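`C[C:3](C)=[S+:9][O-:6].C[C:8]#[C:5]c1cc(F)cc(F)c1`

Bonds to make, by label: C3-C8 and O6-C5, in `C[C:3](C)=[S+:9][O-:6].C[C:8]#[C:5]c1cc(F)cc(F)c1>>C[C:3]1(C)[S:9][O:6][C:5](c2cc(F)cc(F)c2)=[C:8]1C`. The step drawn here, read from left to right, is a 1,3-dipolar cycloaddition of a sulfine (a thiocarbonyl oxide) to an alkyne. Nothing drawn breaks outright. C3-S9 drops to a single bond, and C8-C5 goes from a triple bond to a double bond.

Partner by partner. The sulfine `C[C:3](C)=[S+:9][O-:6]` is a chain of three atoms, C3, S9 and O6, with S9 in the middle. C3 carries two methyl groups and the double bond to S9. S9 carries the formal positive charge and a single bond to O6, and O6 carries the formal negative charge. The alkyne `C[C:8]#[C:5]c1cc(F)cc(F)c1` has two different ends. C8 carries a methyl group. C5 carries a phenyl ring with two fluorine atoms, both meta to the ring carbon bonded to C5.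

The pairing as drawn: C3 bonds to C8, the methyl-bearing end of the alkyne, and O6 bonds to C5, the aryl-bearing end. At the saddle point the reacting atoms form a ring of five atoms. New in the product is a five-membered ring of three carbons, one sulfur and one oxygen, and it has no formal charges. C3 is now a saturated carbon bearing two methyl groups, S9 and C8, and O6 links S9 to C5.

Geometries from B3LYP-D3(BJ)/def2-SVP; on them electronic energies in the gas phase, barriers from the complex of the two partners. This step's barrier reads 28.5 kcal/mol at B3LYP/def2-SVP and 24.2 kcal/mol at B3LYP-D3(BJ)/def2-SVP, a move by -4.3 kcal/mol. That move has a median of -2.9 kcal/mol in its class (50 steps computed alike) and runs from -4.0 kcal/mol to -1.4 kcal/mol in eight of ten: this step lies under the lower end of that span. The barrier at B3LYP-D3(BJ)/def2-SVP of a next step computed alike is estimated by its barrier at B3LYP/def2-SVP with the class's median added, give or take 1.5 kcal/mol: in the class itself that held for eight of ten or more of the steps. This step's own two misses: 4.3 kcal/mol with nothing added, 1.4 kcal/mol with the median added (25.6 kcal/mol against 24.2 kcal/mol); the second is within the allowance; that allowance is the span's longer side from the median: a step can lie beyond the end nearer the median and within the allowance. The 50 steps counted include this step.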